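Question: which bonds change in the step below, what barrier does it have in two kinds of calculation, and what is to be allowed for on a next step of its class?

On the left of `CC(=O)[C@:7](C)([CH3:3])[Se@:9](C)=[O:6]>>CC(=O)[C:7](C)=[CH2:3].C[Se:9][OH:6]`, C7 carries an acetyl group, an unlabelled methyl group, the methyl carbon C3 and Se9, and it bears no hydrogen of its own. As drawn, from left to right, this step is a selenoxide syn elimination.

Se9 stands next to C7 and carries three groups as drawn: C7 itself, a methyl group and O6, joined to Se9 by a double bond. C3 is the other neighbour of C7 that takes part, and it carries three hydrogens, one of them named H3. The remaining two hydrogens on C3 have no label and stay where they are. The carbonyl group of the acetyl substituent is attached at C7, its atoms carry no labels, and none of its bonds changes. The reacting atoms are C3, H3, O6, Se9 and C7, and at the saddle point they form a ring of five atoms.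

H3 passes from C3 to O6: the H3-C3 bond breaks and the new H3-O6 bond forms. The C7-Se9 bond breaks as well, and the one molecule becomes two. In the ketone `[CH2:3]=[C:7](C)C(C)=O`, C3-C7 rises to a double bond: C3 is now a methylene end, and C7 bears that new double bond, the acetyl group and its methyl group. In `C[Se:9][OH:6]`, Se9-O6 drops to a single bond: Se9 bears its methyl group and O6, and O6 bears the former H3.

The geometries come from B3LYP-D3(BJ)/def2-SVP; the barriers, electronic energies in the gas phase, count from the reactant at its lowest located minimum. This step's barrier is 23.8 kcal/mol at M06-2X/def2-TZVP and 24.6 kcal/mol at ωB97M-V/def2-TZVP: it moves by +0.8 kcal/mol. That move has a median of +0.8 kcal/mol in its class (62 steps computed alike) and runs from +0.4 kcal/mol to +1.1 kcal/mol in eight of ten: this step lies inside that span. Add the class's median to a barrier at M06-2X/def2-TZVP: in eight of ten or more of these steps the sum lay within 0.4 kcal/mol of the barrier at ωB97M-V/def2-TZVP; on a next step of the class allow for as much. For this step too the sum came within the allowance: 24.6 kcal/mol, 0.0 kcal/mol from its barrier at ωB97M-V/def2-TZVP; with nothing added the two barriers lie 0.8 kcal/mol apart; this step is one of the 62 steps counted.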